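Let us look at what we have drawn on the board: `Clc1ccccc1[N:2]=[N+:5]=[N-:8].COC(=O)C[C:6]#[CH:4]>>COC(=O)C[c:6]1[n:8][n:5][n:2](-c2ccccc2Cl)[cH:4]1`. On the azide, N2 carries the ortho-chlorophenyl ring, N5 stands in the middle, and N8 is the bare end. On the alkyne, C4 carries a hydrogen, and C6 carries a methylene group that leads on to the methyl ester. Two bonds form, N2-C4 and N8-C6. The product carries a five-membered ring of three nitrogens and two carbons. The step drawn here, read from left to right, is a 1,3-dipolar cycloaddition of an azide to an alkyne.

From these structures the forecaster reasoned that the methylene would keep the ester out of conjugation with the triple bond. The alkyne should then bring essentially no electronic activation. The forecaster thought that the azide must bend and that its frontier orbitals would interact with those of the alkyne only moderately. The ortho-chlorophenyl group on N2 should lower the orbitals of the dipole and give a small activation. The forecaster concluded that the step should be slow. For the whole step the forecaster reasoned that two pi bonds would be traded for two sigma bonds, and that the new ring would recover delocalisation energy. That trade should be strongly exothermic.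

Before we write any energy on the board, we agree on one thing: what follows is electronic energy at ωB97M-V/def2-TZVP on geometries from B3LYP-D3(BJ)/def2-SVP in the gas phase, with each barrier counted from the separated molecules, wherever nothing else is named. The calculation places the crossing at a barrier of 17.9 kcal/mol at ωB97M-V/def2-TZVP//B3LYP-D3(BJ)/def2-SVP in the gas phase, in electronic energy, above the separated molecules. The blind forecast of 26.0 kcal/mol for the barrier in electronic energy above the separated molecules at ωB97M-V/def2-TZVP//B3LYP-D3(BJ)/def2-SVP in the gas phase proved 8.1 kcal/mol too high.

Now we walk through the kinds of energy, one at a time. Zero-point energy comes first, and we write down a barrier of 18.6 kcal/mol at ωB97M-V/def2-TZVP//B3LYP-D3(BJ)/def2-SVP in the gas phase, in electronic energy with zero-point energy, above the separated molecules. Next to it goes a barrier of 18.4 kcal/mol at ωB97M-V/def2-TZVP//B3LYP-D3(BJ)/def2-SVP in the gas phase, in enthalpy, above the separated molecules. Then we turn to free energy and note a barrier of 30.6 kcal/mol at ωB97M-V/def2-TZVP//B3LYP-D3(BJ)/def2-SVP in the gas phase, in free energy (harmonic, 1 atm), above the separated molecules. Beside that we put a barrier of 32.1 kcal/mol at ωB97M-V/def2-TZVP//B3LYP-D3(BJ)/def2-SVP in the gas phase, in free energy (low modes after Grimme, 1 atm), above the separated molecules.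

The standard state of a free energy for dissolved molecules is the reference concentration at which each species is counted, given either as a fixed pressure or as a fixed molarity. On the molar scale we have a barrier of 28.7 kcal/mol at ωB97M-V/def2-TZVP//B3LYP-D3(BJ)/def2-SVP in the gas phase, in free energy (harmonic, 1 M), above the separated molecules. The low-mode treatment on that scale gives a barrier of 30.2 kcal/mol at ωB97M-V/def2-TZVP//B3LYP-D3(BJ)/def2-SVP in the gas phase, in free energy (low modes after Grimme, 1 M), above the separated molecules.

So far our count has started from the separated molecules. The two partners can also meet first in a complex, and that minimum is a starting point of its own. From there we read a barrier of 23.1 kcal/mol at ωB97M-V/def2-TZVP//B3LYP-D3(BJ)/def2-SVP in the gas phase, in electronic energy, above the complex of the two partners. In free energy on the molar scale we read a barrier of 26.5 kcal/mol at ωB97M-V/def2-TZVP//B3LYP-D3(BJ)/def2-SVP in the gas phase, in free energy (harmonic, 1 M), above the complex of the two partners.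

Where does the step lead? The smaller basis gives a -66.3 kcal/mol reaction energy at B3LYP-D3(BJ)/def2-SVP in the gas phase, in electronic energy, between the minima at the two ends of the path. The path ends with a -69.4 kcal/mol reaction energy at ωB97M-V/def2-TZVP//B3LYP-D3(BJ)/def2-SVP in the gas phase, in electronic energy, between the minima at the two ends of the path. The two sides show a -76.2 kcal/mol reaction energy at ωB97M-V/def2-TZVP//B3LYP-D3(BJ)/def2-SVP in the gas phase, in electronic energy, between the separate, relaxed molecules of the two sides. The blind forecast of -62.0 kcal/mol for the reaction energy in electronic energy between the separate, relaxed molecules of the two sides at ωB97M-V/def2-TZVP//B3LYP-D3(BJ)/def2-SVP in the gas phase proved 14.2 kcal/mol too high.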